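I start with the drawing: `FC(F)[C:2]#[N+:8][S-:3].FC(F)(F)Oc1cccc([CH:1]=[O:5])c1>>FC(F)[C:2]1=[N:8][S:3][C@H:1](c2cccc(OC(F)(F)F)c2)[O:5]1`. Partner A is `FC(F)[C:2]#[N+:8][S-:3]`, which bears C2, S3 and N8, and partner B is `[O:5]=[CH:1]c1cccc(OC(F)(F)F)c1`, which bears C1 and O5. C2 carries a difluoromethyl group and a triple bond to N8. N8 bears the formal positive charge. S3 sits at the end of the chain and bears the formal negative charge. C1 is an aldehyde carbon: it holds one hydrogen, the aryl ring and a double bond to O5. That ring has a trifluoromethoxy group meta to C1.

As drawn, from left to right, this step is a 1,3-dipolar cycloaddition of a nitrile sulfide to a carbonyl group.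

Now the bookkeeping. C2-O5 forms. S3-C1 forms. No bond breaks as drawn. C2-N8 drops to a double bond, and O5-C1 drops to a single bond. The product has a five-membered ring. Both fluorinated groups stay untouched.

Several things are open. Do these changes run in one stage or in two? Which new bond has come further at the saddle point? Which partner gives electrons? How high is the barrier?

I go to the saddle point. It shows lengths of 1.90 Å for C2-O5 and 2.68 Å for S3-C1 at the transition state. I set those distances beside the product, with C2-O5 at 1.36 Å at the product end of the path and S3-C1 at 1.89 Å.

Next I want a measure of progress. Charges are IAO charges and bond orders are Wiberg bond orders in the IAO basis, at B3LYP-D3(BJ)/def2-SVP. The bond order of C2-O5 at the transition state, 0.35, and that of S3-C1, 0.31, are about the same. The two forming bonds have made 34% of their change in bond order on average at the transition state. S3-C1 and C2-O5 are about equally far along at the transition state. The two old multiple bonds show a C2-N8 bond order of 2.20 at the transition state and an O5-C1 bond order of 1.50.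

Where on the path does this put the saddle point? The transition state is early. And the stages? Along the path the bonds change in one stage.

Now the electrons. I compare the frontier orbitals of the two partners. The gap from the HOMO of partner B to the LUMO of partner A at B3LYP-D3(BJ)/def2-SVP, 5.9 eV, is larger than the gap from the HOMO of partner A to the LUMO of partner B at B3LYP-D3(BJ)/def2-SVP, 4.4 eV. Then I check the atoms themselves. The sulfur end shows -0.06 e on S3 at the reactant end of the path and 0.02 e on S3 at the transition state. The aldehyde carbon shows 0.26 e on C1 at the reactant end of the path and 0.18 e on C1 at the transition state.

Only now do I need an energy. Unless something else is named, an energy here is an electronic energy at ωB97M-V/def2-TZVP on geometries from B3LYP-D3(BJ)/def2-SVP in the gas phase, and a barrier is counted from the complex of the two partners. For the climb, the calculation gives a barrier in electronic energy above the complex of the two partners at ωB97M-V/def2-TZVP//B3LYP-D3(BJ)/def2-SVP in the gas phase that comes to 12.2 kcal/mol. Where does the step end? I close on a reaction energy in electronic energy between the minima at the two ends of the path at ωB97M-V/def2-TZVP//B3LYP-D3(BJ)/def2-SVP in the gas phase that comes to -32.9 kcal/mol.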